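Begin with what the forecaster had in front of it. It could see the structures, the bonds that change, the level, the medium and the question asked. It could see no number of the calculation. You start from the same drawing: `[N-:3]=[N+:7]=[O:6].c1cc(C[C:5]#[CH:4])co1>>c1cc(C[c:5]2[n:3][n:7][o:6][cH:4]2)co1`.

As drawn, from left to right, this step is a 1,3-dipolar cycloaddition of nitrous oxide to an alkyne.

Partner A is `[N-:3]=[N+:7]=[O:6]`, which bears N3, O6 and N7, and partner B is `[CH:4]#[C:5]Cc1ccoc1`, which bears C4 and C5.

Read the labels with me. N3 is the terminal nitrogen of partner A, N7 is the central atom, and O6 is the oxygen at the other end. C4 and C5 are the two ends of the triple bond. C4 carries the hydrogen, and C5 carries the methylene group that leads to the other ring. Two bonds form, O6-C4 and N3-C5. The drawn product holds a new five-membered ring.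

What would you reason from that alone? The forecaster thought partner A a sluggish dipole. It reasoned that much of the cost would go into bending the linear partner A and distorting the alkyne. The forecaster judged the substituent on C5 to be nearly neutral electronically, and it expected no help from conjugation. The forecaster reasoned that the cost of bringing two molecules together would lift the free-energy barrier above the electronic one. From these costs the forecaster guessed a figure for the barrier.

And the two new bonds? The forecaster expected them to differ. It reasoned that N3 would be the more nucleophilic end of partner A (probably a mistake, since in nitrous oxide that is usually taken to be the oxygen) and that C5 would be the more electrophilic alkyne carbon. It concluded that N3-C5 should be the more developed bond and that O6-C4 should stay longer. It pictured both forming bonds as still long and partner A as strongly distorted, and it judged that the transition state would be central.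

Now turn to the calculation. The path has a single stage, and the saddle point on it has a single imaginary frequency of 485i cm-1.

Take the nitrogen-carbon bond to begin with. The optimised structure has N3-C5 at 2.05 Å at the transition state; the forecast of 2.20 Å for N3-C5 was 0.15 Å too long, which counts as a hit. Next look at the oxygen-carbon bond, which comes to O6-C4 at 2.12 Å. The forecast of 2.38 Å for O6-C4 was 0.26 Å too long. The two bonds finish as O6-C4 at 1.33 Å at the product end of the path and N3-C5 at 1.38 Å.

How far have these bonds come at the saddle point? You need a convention for that question: charges are IAO charges and bond orders are Wiberg bond orders in the IAO basis, at B3LYP-D3(BJ)/def2-SVP. The calculation has a bond order of 0.29 for O6-C4 at the transition state and a bond order of 0.37 for N3-C5. The bonds within the partners stand at a bond order of 1.43 for O6-N7, a bond order of 2.13 for N7-N3 and a bond order of 2.48 for C4-C5. Now count the progress: O6-C4 has covered 25% of the way to its product bond order, and N3-C5 has covered 30% of the way to its product bond order. On average the two forming bonds stand at 27% of their change in bond order. The blind forecast that the transition state would be central does not hold: the saddle point is early.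

What does it cost to reach this geometry? For the energies, unless something else is named, barriers are counted from the separated molecules and given in free energy (low modes after Grimme, 1 M), in the gas phase, at ωB97M-V/def2-TZVP//B3LYP-D3(BJ)/def2-SVP. Split the climb into its parts, and the 30.2 kcal/mol of electronic energy to distort partner A, the 8.6 kcal/mol of electronic energy to distort partner B and the electronic interaction energy of -16.0 kcal/mol between them add up to the barrier of 22.8 kcal/mol in electronic energy above the separated molecules at B3LYP-D3(BJ)/def2-SVP in the gas phase.

Which way does charge move between the partners? Partner B has given up 0.10 e of charge at the transition state, and partner A has taken up 0.10 e of charge at the transition state. The frontier orbitals stand beside that: the gap from the HOMO of partner A to the LUMO of partner B at B3LYP-D3(BJ)/def2-SVP, 9.5 eV, is larger than the gap from the HOMO of partner B to the LUMO of partner A at B3LYP-D3(BJ)/def2-SVP, 5.9 eV.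

And the whole step, from one side of the arrow to the other? The calculation has a reaction energy of -33.0 kcal/mol in free energy (low modes after Grimme, 1 M) between the separate, relaxed molecules of the two sides at ωB97M-V/def2-TZVP//B3LYP-D3(BJ)/def2-SVP in the gas phase.

So how high is the climb? The barrier in free energy (low modes after Grimme, 1 M) above the separated molecules in the gas phase, always with the saddle point and the minima on both sides as optimised at B3LYP-D3(BJ)/def2-SVP, comes to 32.5 kcal/mol at B3LYP-D3(BJ)/def2-SVP, 30.5 kcal/mol at B3LYP-D3(BJ)/6-31G(d), 36.1 kcal/mol at M06-2X/6-31G(d), 37.1 kcal/mol at ωB97X-D/def2-SVP and 37.9 kcal/mol at ωB97M-V/def2-TZVP. The blind forecast of 38.0 kcal/mol for the barrier in free energy (low modes after Grimme, 1 M) above the separated molecules at ωB97M-V/def2-TZVP//B3LYP-D3(BJ)/def2-SVP in the gas phase was 0.1 kcal/mol too high, which counts as a hit.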